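Eyes on the board, please, and take a moment with this step: `N#Cc1ccc(-c2ccc[c:6]([N:8]=[N+:2]=[N-:9])[n:1]2)cc1>>N#Cc1ccc(-c2ccc[c:6]3[n:8][n:2][n:9][n:1]23)cc1`.

The forecaster thought that the azide group would simply fold over onto the ring nitrogen beside it. Before you follow that thought, read the drawing for yourselves. On the left you have a six-membered pyridine ring with N1 in it. C6 stands next to N1 and carries the azide chain: N8 is bound to C6, then comes N2, and N9 sits at the end. The cyanophenyl group stands on the carbon at the other side of N1. Which bond is new on the right? N1-N9 forms, and C6, N8, N2, N9 and N1 make up the new ring. The product, as drawn, has a five-membered ring fused to a six-membered one.

As drawn, from left to right, this step is an azide-tetrazole ring closure.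

Now put yourselves in the forecaster's place, with the structures and nothing else. How high should the climb be? The forecaster reasoned that the cyanophenyl ring would pull electron density out of the pyridine and weaken N1 as a donor, and that this should raise the barrier. The azide would also have to rotate to bring N9 toward N1. The lowest reactant minimum was thought to be the conformer with the azide turned away, and the rotation should add to the free-energy barrier.

And how long should the new bond be at the transition state? Two nitrogens that both carry lone pairs should repel each other on approach, so the forecaster expected a long separation. The forecaster judged that the aryl group beside N1 would make the closed form less comfortable, and that this would push the transition state along the path. The forecaster pictured a central transition state.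

Now let us turn to the calculation. Energies are given in free energy (low modes after Grimme, 1 atm) at ωB97M-V/def2-TZVP//B3LYP-D3(BJ)/def2-SVP in the gas phase, unless something else is named, and a barrier is counted from the reactant at its lowest located minimum.

What does the path look like? Along the path the bonds change in one stage. The saddle point on it carries a single imaginary frequency of 294i cm-1.

How high is that saddle point, then? The calculation arrives at a barrier in free energy (low modes after Grimme, 1 atm) above the reactant at its lowest located minimum at ωB97M-V/def2-TZVP//B3LYP-D3(BJ)/def2-SVP in the gas phase that comes to 20.6 kcal/mol. The blind forecast of 22.0 kcal/mol for the barrier in free energy (low modes after Grimme, 1 atm) above the reactant at its lowest located minimum at ωB97M-V/def2-TZVP//B3LYP-D3(BJ)/def2-SVP in the gas phase lies 1.4 kcal/mol over the calculated value and counts as a hit.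

What about the two ends of the step, taken as separate molecules? Here you get a reaction energy of 0.3 kcal/mol in free energy (low modes after Grimme, 1 atm) between the separate, relaxed molecules of the two sides at ωB97M-V/def2-TZVP//B3LYP-D3(BJ)/def2-SVP in the gas phase.

Next, look at the new bond itself. The optimised structure has N1-N9 at 1.95 Å at the transition state. The forecast of 1.95 Å for N1-N9 is exactly the calculated value and counts as a hit. For comparison, the closed ring has N1-N9 at 1.36 Å at the product end of the path.

Two more kinds of number will help you see inside the step. The bond orders are of Wiberg's kind, in the IAO basis and the charges are IAO charges, at B3LYP-D3(BJ)/def2-SVP.

Start with the two atoms that meet. The nitrogen in the ring carries a charge of -0.33 e on N1 at the reactant end of the path, and then a charge of -0.18 e on N1 at the transition state. Its partner in the azide chain carries a charge of -0.13 e on N9 at the reactant end of the path, and then a charge of -0.09 e on N9 at the transition state.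

How far have the bonds come at the saddle point? For the new bond you find a bond order of 0.48 for N1-N9. N1-N9 stands at 39% of its change in bond order. The two other bonds on our list stand at a bond order of 1.19 for C6-N8 and a bond order of 2.06 for N2-N9. The blind forecast that the transition state would be central does not hold: the saddle point is early.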